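Two bonds have to be made in `[CH:9]#[N+:8][CH2-:3].COC(=O)c1ccc([C:5]#[CH:6])cc1>>COC(=O)c1ccc([C:5]2=[CH:6][CH2:3][N:8]=[CH:9]2)cc1`: C9-C5 and C3-C6. As drawn, none has to be broken.

One reactant, `[CH:9]#[N+:8][CH2-:3]`, is a chain of three heavy atoms. C9 carries one hydrogen and a triple bond to N8, N8 bears the formal positive charge, and C3 is a methylene end with the formal negative charge. The other reactant, `COC(=O)c1ccc([C:5]#[CH:6])cc1`, is a terminal alkyne. C6 carries a hydrogen, C5 is joined to a benzene ring, and that ring holds a methyl ester group in the para position.

The drawing pairs the ends of the chain with the ends of the alkyne: C9 is joined to C5, the carbon that bears the benzene ring, and C3 is joined to C6, the carbon that bears the hydrogen. The product `COC(=O)c1ccc([C:5]2=[CH:6][CH2:3][N:8]=[CH:9]2)cc1` holds a new five-membered ring beside the benzene ring. Going round it, one meets C5, C6, C3, N8 and C9, and then C5 again. C5-C6 and N8-C9 are each drawn as a triple bond on the left and as a double bond on the right. C3 is a methylene group on both sides, and the ester group is drawn alike on both sides.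

The step drawn here, read from left to right, is a 1,3-dipolar cycloaddition of a nitrile ylide to an alkyne.

What follows is electronic energy at B3LYP-D3(BJ)/def2-SVP in the gas phase wherever nothing else is named, with each barrier counted from the complex of the two partners. Lengths and bond orders carry the account from here, and by bond order is meant the Wiberg bond order in the IAO basis, by charge the IAO charge. The pairs of atoms to look at are C9 with C5 and C3 with C6. In the calculation, 2% into the stretch of the path in which the bonds change, the electronic energy at B3LYP-D3(BJ)/def2-SVP in the gas phase stands at 6.2 kcal/mol above the complex of the two partners; C9-C5 is 2.79 Å long (bond order 0.05), C3-C6 is 2.68 Å long (0.07).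

Where on the path does the transition state lie, and how long are C9-C5 and C3-C6 there?

The transition state comes at 25% of the stretch of the path in which the bonds change. 25% into the stretch of the path in which the bonds change, the electronic energy at B3LYP-D3(BJ)/def2-SVP in the gas phase stands at 9.8 kcal/mol above the complex of the two partners; C9-C5 is 2.55 Å long (bond order 0.17), C3-C6 is 2.37 Å long (0.24).

How high is the barrier?

The calculation gives a 9.8 kcal/mol barrier in electronic energy above the complex of the two partners at B3LYP-D3(BJ)/def2-SVP in the gas phase. Beside it stands an 11.0 kcal/mol barrier in electronic energy above the complex of the two partners at ωB97M-V/def2-TZVP//B3LYP-D3(BJ)/def2-SVP in the gas phase.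

How far, in bond order, have the two forming bonds come at the transition state?

The two forming bonds have made 19% of their change in bond order at the transition state, on average: by that measure (under 40% early, over 60% late) it is early; where it lies on the way, in per cent of the stretch, is another measure. As for the course of the whole path, along the path the bonds change in one stage.

What stands at C9-C5 and C3-C6 on the other side of the transition state?

74% into the stretch of the path in which the bonds change, the electronic energy at B3LYP-D3(BJ)/def2-SVP in the gas phase stands at 36.0 kcal/mol below the complex of the two partners; C9-C5 is 2.00 Å long (bond order 0.73), C3-C6 is 1.75 Å long (0.90).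

The point at 74% of that stretch is not the path's end: its energy stands 52.3 kcal/mol above the minimum at the product end of the path. Over the whole step the calculation gives a -88.3 kcal/mol reaction energy in electronic energy between the minima at the two ends of the path at B3LYP-D3(BJ)/def2-SVP in the gas phase.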